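`CO[c:2]1[cH:3][cH:5][cH:9]c(=O)[o:4]1.CS[C:1]#[CH:8]>>CO[C@:2]12[CH:3]=[CH:5][C@H:9](C(=O)[O:4]1)[C:1](SC)=[CH:8]2`

`O=c1o[c:2](-c2ccccc2)[cH:3][cH:5][cH:9]1.CS[C:1]#[CH:8]>>CS[C:1]1=[CH:8][C@@:2]2(c3ccccc3)OC(=O)[C@@H:9]1[CH:5]=[CH:3]2`

As drawn, from left to right, either reaction is a Diels-Alder reaction of a 2-pyrone with an alkyne.

The single change between the two structures is the group on C2 of the pyrone: the methoxy member carries a methoxy group there, bonded through its oxygen, and the phenyl member carries a phenyl group, bonded through a ring carbon. The pyrone is a six-membered ring of five carbons and one oxygen, with a carbonyl group in the ring, which makes it a cyclic ester. Within it, C2 is bonded to the ring oxygen O4 and to C3, and the chain of C3, C5 and C9 leads round to the carbonyl carbon, which is bonded to O4. The partner in both members is the same terminal alkyne: C1 bears a methylthio group and C8 bears a hydrogen. Two bonds form, C9-C1 and C2-C8, and no bond breaks as drawn. The changed group stands on a reacting atom, C2, which gains the bond to C8. C3-C2 and C9-C5 drop to single bonds, C5-C3 rises to a double bond, and C1-C8, a triple bond in the alkyne, is a double bond in the product. Each product is a bicyclic lactone with C2 and C9 as bridgeheads, joined by three bridges: the C5-C3 double bond, the C1-C8 double bond, and the ester unit of O4 and the carbonyl carbon. The changed group stays on the bridgehead C2, and C9 keeps its hydrogen.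

One set of geometries, from B3LYP-D3(BJ)/def2-SVP, serves both kinds of energy, and the harmonic frequencies come from there too; a barrier means, for both members, the height above the separated molecules; every barrier below is computed at B3LYP-D3(BJ)/def2-SVP in the gas phase; a gap is called only where it is larger than 1.0 kcal/mol; the free energies are for 298.15 K, each molecule taken as an ideal gas at 1 atm; at the saddle point the two molecules move as one: of two molecules' translation and rotation only one molecule's is left, and the free energy counts that loss where the electronic energy does not.

In electronic energy the calculation gives 18.1 kcal/mol for the methoxy member and 19.4 kcal/mol for the phenyl member, a gap of 1.3 kcal/mol with the methoxy member as the lower.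

In free energy one finds a barrier of 31.7 kcal/mol for the methoxy member and of 33.8 kcal/mol for the phenyl member: the methoxy member has the lower one, by 2.1 kcal/mol.

With the change of the kind of energy the methoxy member's barrier moves by +13.6 kcal/mol and the phenyl member's by +14.4 kcal/mol; the gap, the phenyl member's barrier less the methoxy member's, goes from +1.3 kcal/mol to +2.1 kcal/mol: a move of 0.8 kcal/mol.

Over 533 counted pairs, made of 315 reactions of this class, the sizes of the moves have these medians: 13.3 kcal/mol for a barrier, 0.6 kcal/mol for a gap; for eight of ten gaps the move is 1.9 kcal/mol or less; where the gap is called in electronic energy, in 344 pairs, the order holds in free energy in 265, turns in 4 and is too close to call in 75; this pair is one of those counted.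

Should a further pair of this class come up, carry the gap over from electronic energy to free energy unchanged and allow 1.9 kcal/mol, which covers eight cases of ten; a barrier by itself moves by 13.3 kcal/mol in the median, at least twice as far as a gap (0.6 kcal/mol); the 1.9 kcal/mol comes from the spread of the gaps' moves and holds nothing of the error of the harmonic treatment.

This pair's gap moves by 0.8 kcal/mol, within the 1.9 kcal/mol that eight of ten keep; and the order stands: the lower barrier is the methoxy member's in electronic energy and in free energy.

How often such an estimate holds was counted on some computed cases of the class; for further cases it may hold less often.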